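The bonds that have to be made and broken can be read from the reaction as drawn, `C[C:3](=[O:1])[N-:4][N+:8]#[C:2]c1ccc(Br)cc1>>C[c:3]1[o:1][c:2](-c2ccc(Br)cc2)[n:8][n:4]1`. The step drawn here, read from left to right, is a ring closure of an N-acyl nitrile imine to a 1,3,4-oxadiazole.

C2-O1 is the one new bond on the product side, joining the carbonyl oxygen O1 to the terminal carbon C2 of the nitrile imine; no bond is gone outright. The reactant is an open chain with two formal charges: N4 carries the negative one and N8 the positive one. C3 is a carbonyl carbon, double-bonded to O1, with a methyl group and N4 as its other two neighbours. N8 is triple-bonded to C2, and C2 carries a phenyl ring with bromine para to the point of attachment.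

The product is an uncharged five-membered ring. Its ring atoms, in sequence, are O1, C2, N8, N4 and C3. Written with alternating bonds, the ring shows these changes: C3-O1 drops to a single bond, N4-C3 rises to a double bond, and C2-N8 is a double bond where the reactant has a triple bond. O1 has C2 and C3 as its two neighbours, and N4 and N8 carry no formal charge.

A reaction energy is the difference between the reactant and the product, each at its lowest located minimum; all energies are electronic energies in the gas phase; the geometries come from B3LYP-D3(BJ)/def2-SVP and stay the same at both levels. The reaction energy of this step is -39.1 kcal/mol at M06-2X/def2-TZVP, -42.6 kcal/mol at ωB97M-V/def2-TZVP: the reaction energy shifts by -3.5 kcal/mol. Among the 134 steps counted for this class, the shift has its median at -3.3 kcal/mol; -3.6 kcal/mol to -3.1 kcal/mol holds eight of ten; this step is among those counted and lies inside that span. Given a further step of the class, the reaction energy at ωB97M-V/def2-TZVP is estimated as the one at M06-2X/def2-TZVP less 3.3 kcal/mol, usually to within 0.3 kcal/mol, that span's farthest reach from its median; that margin is on the change of level alone. This step by the rule: -39.1 kcal/mol less 3.3 kcal/mol comes to -42.4 kcal/mol; the calculation at ωB97M-V/def2-TZVP has -42.6 kcal/mol; the difference, 0.2 kcal/mol, is inside the margin.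

How often such an estimate holds was counted on some computed cases of the class; for further cases it may hold less often.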